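`[CH2:1]1[CH2:4][O:8][CH2:5][CH2:7][N:2]1[C:3]1=[N:6]C(N(c2cc(c(cc2)Cl)Cl)C1)=O`

Look first at the part that moves: the ring of atoms C1, C4, O8, C5, C7 and N2, joined through N2 to C3 of the neighbouring ring in this molecule: `[CH2:1]1[CH2:4][O:8][CH2:5][CH2:7][N:2]1[C:3]1=[N:6]C(N(c2cc(c(cc2)Cl)Cl)C1)=O`

The step is a morpholine ring passing out of its chair. Where does it go? The two minima are a chair and a boat-like form. Now read the surroundings off the drawing for yourself. O8 sits opposite N2, and every ring carbon carries only hydrogens. C3 holds a double bond to N6, its ring also contains a carbonyl group and a methylene, and a dichlorophenyl group sits on the ring nitrogen beside that methylene. Behind both geometries and energies stands OrbMol v2, which is a neural network potential.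

The forecaster started from the ordinary chair-to-twist path of a saturated ring, seeing no bulky groups on the ring carbons and taking cyclohexane as the baseline. It reasoned that the half-chair-like transition state had to flatten part of the ring and eclipse several bonds, and that O8 removed some eclipsing while its shorter bonds to carbon tightened the ring, for little net change. It then turned to C3, judging that the lone pair on N2 spread into the amidine-like unit with N6 and the urea-type carbonyl, leaving N2 partly planar. That flattened nitrogen, it thought, already resembled part of the half-chair and trimmed both the barrier and the cost of the twist form. It gave some of this back, fearing that twisting the ring might disturb the overlap between N2 and C3 and worsen contacts of C1 or C7 with the ring methylene or N6. It dismissed the distant dichlorophenyl group as having no real effect.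

Now you can put that reasoning beside the calculation. The potential stands in for ωB97M-V with def2-TZVPD. What does the top of the path look like? At the saddle point the twist about C3-N2 (zero when flat) comes to about 0°. At the transition state the ring's puckering amplitude comes to 0.60 Å; it is 0.55 Å in the chair and 0.72 Å in the boat-like form. What does the climb cost you? Gas-phase electronic energy is meant, measured from the first minimum. The ring pays a 7.1 kcal/mol barrier. The path was followed from one starting conformer. And where does it end? Counted from the start, the final form is 4.9 kcal/mol higher. From there the ring faces 2.2 kcal/mol for the reverse step. Other ways out of this chair, and the other chair, were not computed. How did the forecast do? On the barrier the forecaster named 10.2 kcal/mol, which is 3.1 kcal/mol too high. The guess for the end minus the start, 5.6 kcal/mol, ended up 0.7 kcal/mol too high.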